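Let us begin with what the forecaster had in front of it: the structures, the bonds that change, the level and the medium, and no number of the calculation. We write the step on the board as `C[N+:2](C)([C@@H:8](C1OCCO1)[CH:5]=[CH2:3])[O-:1]>>C[N:2](C)[O:1][CH2:3]/[CH:5]=[CH:8]/C1OCCO1`. As drawn, from left to right, this step is a [2,3]-Meisenheimer rearrangement of an allylic amine oxide.

Reading the left side first, we see N2 carrying two methyl groups and a formal positive charge, with O1 bonded to it and bearing a formal negative charge. N2 is also bonded to C8, and C8 bears the dioxolane ring and a vinyl group made of C5 and C3. On the right side, O1 is bonded to C3 as well as to N2, and N2 is neutral. So C3-O1 forms and C8-N2 breaks, while C3-C5 drops to a single bond and C5-C8 rises to a double bond. The new double bond is drawn trans.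

What would one expect from these structures alone? The forecaster reasoned that the weak dative bond between nitrogen and oxygen and the charge separation of the oxide would make the step strongly exergonic. It expected the barrier to lie in the range that gas-phase rearrangements of tertiary amine oxides generally show. The forecaster thought the cost of organising the cyclic array would add to that. The forecaster concluded that C3-O1 and C8-N2 would reach one common distance at the saddle point, and that the transition state would be central.

Now we turn to the calculation. Unless something else is named, an energy here is a free energy (harmonic, 1 atm) at ωB97M-V/def2-TZVP on geometries from B3LYP-D3(BJ)/def2-SVP in the gas phase and a barrier is counted from the reactant at its lowest located minimum. The saddle point between the two structures has a single imaginary frequency of 108i cm-1. How high does it stand? On the geometries optimised at B3LYP-D3(BJ)/def2-SVP, the saddle point's and those of the minima on both sides, the barrier in free energy (harmonic, 1 atm) above the reactant at its lowest located minimum in the gas phase comes to 9.2 kcal/mol at B3LYP-D3(BJ)/def2-SVP, 10.9 kcal/mol at B3LYP-D3(BJ)/6-31G(d), 20.0 kcal/mol at M06-2X/6-31G(d), 15.8 kcal/mol at ωB97X-D/def2-SVP and 20.1 kcal/mol at ωB97M-V/def2-TZVP. As to the height, the blind forecast of 24.0 kcal/mol for the barrier in free energy (harmonic, 1 atm) above the reactant at its lowest located minimum at ωB97M-V/def2-TZVP//B3LYP-D3(BJ)/def2-SVP in the gas phase turned out 3.9 kcal/mol too high.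

The whole step carries a -14.1 kcal/mol reaction energy in free energy (harmonic, 1 atm) between the reactant and the product, each at its lowest located minimum at ωB97M-V/def2-TZVP//B3LYP-D3(BJ)/def2-SVP in the gas phase. We can also surround the molecule with a continuum. Going from the gas phase to a conductor-like polarizable continuum model of acetonitrile at B3LYP-D3(BJ)/def2-SVP, in electronic energy, raises the barrier, counted from the reactant at its lowest located minimum, by 4.3 kcal/mol. Alongside that, going from the gas phase to the SMD (solvation model based on density) continuum model of acetonitrile at B3LYP-D3(BJ)/def2-SVP, in electronic energy, raises the barrier, counted from the reactant at its lowest located minimum, by 2.8 kcal/mol.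

Back to the geometry, where the two bonds on the board can be read directly. The new bond ends up as C3-O1 measuring 1.42 Å at the product end of the path, and the saddle point has C3-O1 measuring 2.30 Å at the transition state. The forecast of 2.10 Å for C3-O1 turned out 0.20 Å too short. The bond that breaks starts as C8-N2 measuring 1.56 Å at the reactant end of the path, and the saddle point has C8-N2 measuring 2.15 Å at the transition state. The forecast of 2.10 Å for C8-N2 turned out 0.05 Å too short, which counts as a hit.

What do the atoms carry along the way? By bond order is meant the Wiberg bond order in the IAO basis, by charge the IAO charge, at B3LYP-D3(BJ)/def2-SVP. The oxygen starts with -0.71 e on O1 at the reactant end of the path and reaches -0.46 e on O1 at the transition state. The nitrogen starts with 0.28 e on N2 at the reactant end of the path and reaches 0.19 e on N2 at the transition state. The carbon bonded to nitrogen in the reactant starts with -0.04 e on C8 at the reactant end of the path and reaches -0.13 e on C8 at the transition state. The vinyl end starts with -0.25 e on C3 at the reactant end of the path and reaches -0.21 e on C3 at the transition state.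

Turning to the bonds themselves, we read a bond order of 0.25 for C3-O1 beside a bond order of 0.36 for C8-N2. Along the allyl chain, the same point has a bond order of 1.34 for C5-C8 and a bond order of 1.61 for C3-C5. In the motion across the saddle point, of the stretching of the two forming and breaking bonds in the imaginary mode, C3-O1 makes up 72%.

How far have the two bonds come? C3-O1 has covered 24% of the way to its product bond order at the transition state, and C8-N2 has covered 58% of the way to its product bond order. At the transition state, C3-O1 is less advanced than C8-N2. The two forming and breaking bonds have made 41% of their change in bond order on average at the transition state, with a synchronicity of 0.59 at the transition state. The blind forecast that the transition state would be central holds: the saddle point is central.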